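How much does the barrier of this one step depend on the level of theory?

Let us start with the bonds, and keep the atom labels in view. Two bonds have to be made in `[CH:8]#[N+:9][O-:6].COC(=O)C1=CC(=O)[CH:5]=[CH:3]C1=O>>COC(=O)C1=CC(=O)[C@@H:5]2[O:6][N:9]=[CH:8][C@@H:3]2C1=O`: C8-C3 and O6-C5. Read the left side slowly. The small molecule is the chain C8, N9, O6, with a triple bond C8-N9, a positive formal charge on N9 and a negative one on O6. Its two ends, C8 and O6, are the atoms that take up the new bonds. The partner is a six-membered ring with two ring carbonyl groups and an ester group, and its C3-C5 double bond is the one under attack. On the right side, C3-C5 has dropped to a single bond, C8-N9 is drawn as a double bond, and a new five-membered ring stands fused to the six-membered one.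

The step drawn here, read from left to right, is a 1,3-dipolar cycloaddition of a nitrile oxide to an alkene.

At the saddle point the reacting atoms form a ring of five atoms. That saddle point and the minima on both sides were optimised at B3LYP-D3(BJ)/def2-SVP, and every other level here is a single point on those geometries. How far from the barrier at the geometry's own level does each other level put this saddle point? And what reaction energy does each level give?

What follows is electronic energy at B3LYP-D3(BJ)/def2-SVP in the gas phase, with each barrier counted from the separated molecules, wherever nothing else is named.

Take the shifts one level at a time. With B3LYP-D3(BJ)/def2-SVP as the reference, M06-2X/6-311+G(d,p)//B3LYP-D3(BJ)/def2-SVP gives a barrier, counted from the separated molecules, that is 4.9 kcal/mol higher, in electronic energy in the gas phase. Next, with B3LYP-D3(BJ)/def2-SVP as the reference, M06-2X/6-31G(d)//B3LYP-D3(BJ)/def2-SVP gives a barrier, counted from the separated molecules, that is 3.6 kcal/mol higher, in electronic energy in the gas phase. Moving on to the other functional's pair of levels, with B3LYP-D3(BJ)/def2-SVP as the reference, ωB97X-D/6-311+G(d,p)//B3LYP-D3(BJ)/def2-SVP gives a barrier, counted from the separated molecules, that is 4.6 kcal/mol higher, in electronic energy in the gas phase. And finally, with B3LYP-D3(BJ)/def2-SVP as the reference, ωB97X-D/def2-TZVP//B3LYP-D3(BJ)/def2-SVP gives a barrier, counted from the separated molecules, that is 6.4 kcal/mol higher, in electronic energy in the gas phase.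

Now for the barriers themselves, in that same order of levels. In the calculation, the barrier in electronic energy above the separated molecules in the gas phase, always with the saddle point and the minima on both sides as optimised at B3LYP-D3(BJ)/def2-SVP, comes to 6.0 kcal/mol at B3LYP-D3(BJ)/def2-SVP, 10.9 kcal/mol at M06-2X/6-311+G(d,p), 9.6 kcal/mol at M06-2X/6-31G(d), 10.6 kcal/mol at ωB97X-D/6-311+G(d,p) and 12.4 kcal/mol at ωB97X-D/def2-TZVP.

The second question concerns the whole step, from the two molecules on the left to the fused product on the right. The calculation puts it at a reaction energy of -33.9 kcal/mol between the separate, relaxed molecules of the two sides, in electronic energy at B3LYP-D3(BJ)/def2-SVP in the gas phase. Next comes a reaction energy of -40.4 kcal/mol between the separate, relaxed molecules of the two sides, in electronic energy at M06-2X/6-311+G(d,p)//B3LYP-D3(BJ)/def2-SVP in the gas phase. The third entry is a reaction energy of -44.2 kcal/mol between the separate, relaxed molecules of the two sides, in electronic energy at M06-2X/6-31G(d)//B3LYP-D3(BJ)/def2-SVP in the gas phase. Then we have a reaction energy of -38.9 kcal/mol between the separate, relaxed molecules of the two sides, in electronic energy at ωB97X-D/6-311+G(d,p)//B3LYP-D3(BJ)/def2-SVP in the gas phase. The series ends with a reaction energy of -37.2 kcal/mol between the separate, relaxed molecules of the two sides, in electronic energy at ωB97X-D/def2-TZVP//B3LYP-D3(BJ)/def2-SVP in the gas phase.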